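The reactant `CNC[CH2:1][CH:3]([NH2:2])[NH2:5]` carries its reacting centre at one end of the chain. C3 bears two amino groups, through N2 and N5, together with the hydrogen H3, and its fourth bond goes to the methylene carbon C1. On the other side of C1 sits a further methylene group, then the methylamino nitrogen with its methyl group. The products are `[NH2:5][C-:3]=[NH2+:2]` and `[CH3:1]CNC`. Reading one side against the other, C3-C1 breaks and C3-H3 breaks, while C1-H3 forms. H3 thus passes from C3 to its neighbour C1, and the chain leaves as a saturated amine. What remains of C3 is a carbon with only its two nitrogen neighbours, drawn with a formal negative charge on C3 and a formal positive charge on N2, to which it is drawn doubly bonded. At the saddle point the reacting atoms C1, C3 and H3 form a ring of three atoms.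

The saddle point and the minima on both sides of it were optimised at B3LYP-D3(BJ)/def2-SVP, and every other level enters as a single point on those structures. Two questions are open. How high is the barrier for this migration at each of the levels applied? How far does the number move when the level is changed while the structures stay as they are?

On conventions, barriers are counted from the minimum at the reactant end of the path; unless something else is named they are given in electronic energy, in the gas phase, at B3LYP-D3(BJ)/def2-SVP. At the level of the optimisation the calculation gives a barrier of 66.7 kcal/mol in electronic energy above the minimum at the reactant end of the path at B3LYP-D3(BJ)/def2-SVP in the gas phase. The next level in line yields a barrier of 67.2 kcal/mol in electronic energy above the minimum at the reactant end of the path at B3LYP/def2-SVP//B3LYP-D3(BJ)/def2-SVP in the gas phase. The remaining level yields a barrier of 75.3 kcal/mol in electronic energy above the minimum at the reactant end of the path at ωB97M-V/def2-TZVP//B3LYP-D3(BJ)/def2-SVP in the gas phase.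

The energy of the step between its two end points is a separate matter. Here the calculation gives a reaction energy of 24.6 kcal/mol in electronic energy between the minima at the two ends of the path at B3LYP-D3(BJ)/def2-SVP in the gas phase. Then comes a reaction energy of 22.2 kcal/mol in electronic energy between the minima at the two ends of the path at B3LYP/def2-SVP//B3LYP-D3(BJ)/def2-SVP in the gas phase. The remaining level gives a reaction energy of 25.5 kcal/mol in electronic energy between the minima at the two ends of the path at ωB97M-V/def2-TZVP//B3LYP-D3(BJ)/def2-SVP in the gas phase.

The shifts of the barrier against the level of the optimisation come next, in the same sequence. According to the calculation, in electronic energy in the gas phase, the change from B3LYP-D3(BJ)/def2-SVP to B3LYP/def2-SVP//B3LYP-D3(BJ)/def2-SVP moves the barrier, counted from the minimum at the reactant end of the path, by 0.5 kcal/mol, which counts as about the same. For the remaining level, in electronic energy in the gas phase, the change from B3LYP-D3(BJ)/def2-SVP to ωB97M-V/def2-TZVP//B3LYP-D3(BJ)/def2-SVP raises the barrier, counted from the minimum at the reactant end of the path, by 8.6 kcal/mol.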